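`CC(C)CC(C)(C)[S@H+:2][SiH2-:5]`

Si5-H2 and S2-H2 are the two bonds at stake in `CC(C)CC(C)(C)[S@H+:2][SiH2-:5]>>CC(C)CC(C)(C)[S:2][SiH3:5]`. Si5-H2 forms and S2-H2 breaks, and the hydrogen H2 passes from the sulfur S2 to the silicon Si5 bound to it. The reactant is drawn with a positive formal charge on S2 and a negative one on Si5, on neighbouring atoms. The product carries neither charge.

What has been changed? The second reaction is `CC(C)(c1ccc(F)cc1)[S@H+:2][SiH2-:5]>>CC(C)(c1ccc(F)cc1)[S:2][SiH3:5]`, with the same labels and the same two bonds. In both reactions S2 hangs on a carbon that also bears two methyl groups. The third group on that carbon is the one that differs: isobutyl in one member, 4-fluorophenyl in the other. That carbon is bound to S2, an atom that loses a bond. The changed group itself gains or loses no bond in the step.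

This leaves three questions open. What happens to the barrier? Does the saddle point of each member hold S2-H2 and Si5-H2 at the same stage, or does one bond run ahead of the other? Where does each step end?

The barrier comes first. Here the level is ωB97M-V/def2-TZVP//B3LYP-D3(BJ)/def2-SVP in the gas phase, energies are told in electronic energy and a barrier is measured from the reactant at its lowest located minimum, save where something else is named. From the isobutyl member to the 4-fluorophenyl member the barrier in electronic energy above the reactant at its lowest located minimum at ωB97M-V/def2-TZVP//B3LYP-D3(BJ)/def2-SVP in the gas phase goes down by 1.3 kcal/mol, from 22.1 kcal/mol to 20.8 kcal/mol.

Now the transition states, one member at a time. The changed group is attached at the carbon on S2. The next bond to ask about is S2-H2, and then Si5-H2. How far has S2-H2 broken in each member, and how far has Si5-H2 formed? For the progress of a bond, the bond orders are of Wiberg's kind, in the IAO basis, at B3LYP-D3(BJ)/def2-SVP. At the transition state of the isobutyl member, Si5-H2 and S2-H2 are about equally far along. Turning to the other reaction, at the transition state of the 4-fluorophenyl member, Si5-H2 and S2-H2 are about equally far along. Placed along the path, the transition state is central in both members.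

Do the two saddle points differ in how far their bonds have come, each bond taken alone, or in how evenly the bonds move? In the calculation, the two members are about the same in the mean share of their change in bond order that the two forming and breaking bonds have made, the share of its change in bond order that Si5-H2 has made, the share of its change in bond order that S2-H2 has made and the synchronicity, all at the transition state.

Where does each step end? Each product has S2 bound to a silicon that carries three hydrogens, and no formal charges remain. At the end of the path, the reaction energy in electronic energy between the reactant and the product, each at its lowest located minimum at ωB97M-V/def2-TZVP//B3LYP-D3(BJ)/def2-SVP in the gas phase for the 4-fluorophenyl member, -44.9 kcal/mol, is lower than that for the isobutyl member, -42.6 kcal/mol.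

The geometries have barriers of their own, and the barrier in electronic energy above the reactant at its lowest located minimum at B3LYP-D3(BJ)/def2-SVP in the gas phase for the isobutyl member, 18.6 kcal/mol, and that for the 4-fluorophenyl member, 17.8 kcal/mol, are about the same.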